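`CC(=O)[C:4]#[N+:1][S-:9].COC(=O)[C:6]#[C:5]C(F)(F)F`

An acetyl group sits on C4, bonded to it through its carbonyl carbon. C4 is triple-bonded to N1, and N1 is bonded to S9, with a formal plus charge on N1 and a formal minus charge on S9. As drawn, `CC(=O)[C:4]#[N+:1][S-:9]` is a nitrile sulfide, and the sulfur at the end of its chain carries no group. The other partner, `COC(=O)[C:6]#[C:5]C(F)(F)F`, is an alkyne with a group on each end. C6 carries a methyl ester, joined through the ester's carbonyl carbon, and C5 carries a trifluoromethyl group. Neither alkyne carbon has a hydrogen.

The two molecules join at both ends: C4-C6 forms between the carbon end of the nitrile sulfide and the ester-bearing alkyne carbon, and S9-C5 forms between the sulfur and the alkyne carbon that bears the trifluoromethyl group. C4-N1 and C6-C5, both triple bonds as drawn in the reactants, become bonds of the new ring. No atom leaves: everything in the two partners is found in the product.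

That product, `COC(=O)[c:6]1[c:4](C(C)=O)[n:1][s:9][c:5]1C(F)(F)F`, has a five-membered ring, an isothiazole. Going round the ring, the atoms are C4, N1, S9, C5 and C6. The acetyl group stays on C4, now a ring carbon bonded to N1 and C6. The methyl ester stays on C6, which stands between C4 and C5. The trifluoromethyl group stays on C5, the ring carbon bonded to S9. The three groups therefore occupy three ring carbons in a row, with the ester in the middle, and N1 and S9 carry no group. The product is drawn with no formal charges.

A card of this reaction's class is counted over 39 reactions that we have computed ourselves, each with a path that joins its two ends; each is, as drawn, a 1,3-dipolar cycloaddition of a nitrile sulfide to an alkyne; all of them pair a nitrile sulfide with an internal alkyne, and vary in the group on the nitrile sulfide's carbon and in the group on the beta carbon of the alkynoate. At ωB97M-V/def2-TZVP//B3LYP-D3(BJ)/def2-SVP in the gas phase, all energies are electronic; a barrier counts from the separated molecules. The card's median barrier is 5.6 kcal/mol, and eight of ten of its barriers lie between 2.6 kcal/mol and 9.3 kcal/mol. How far such an estimate carries, the members show: left out in turn and given the median of the others, they are missed by 2.5 kcal/mol on the mean; for 44% of them the estimate lies within two kcal/mol. This reaction's own estimate, made without it, is 5.9 kcal/mol. Calculated, the barrier is 2.6 kcal/mol. This barrier lies at the lower edge of the span in which eight of ten of the card's barriers lie. At 3.3 kcal/mol too high, the estimate's miss is larger than the card's mean error of 2.5 kcal/mol. At the saddle point, for C4-C6 the card's middle eight tenths run from 2.30 Å to 2.51 Å, the card's estimate is 2.41 Å, the calculated length 2.42 Å; for S9-C5 the card's middle eight tenths run from 2.61 Å to 2.88 Å, the card's estimate is 2.71 Å, the calculated length 2.68 Å. Judged by how far the bond changes have come, the transition state is early.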